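Drawn as `FC(F)(F)[C:6](=[O:1])[CH-:2][N+:3]#[C:5]c1ccc(Br)cc1>>FC(F)(F)[c:6]1[o:1][c:5](-c2ccc(Br)cc2)[n:3][cH:2]1`, the reactant carries a bromophenyl ring on C5, and C5 is joined to N3 by a triple bond. C6 bears the trifluoromethyl group and the carbonyl oxygen O1. Between C6 and N3 stands C2, with one hydrogen and the formal negative charge, while N3 holds the formal positive charge.

The step drawn here, read from left to right, is a ring closure of a C-acyl nitrile ylide to an oxazole.

Which bonds have to change? The drawing marks one new bond, C5-O1, and the product holds a ring of five atoms. Three neighbouring bonds are drawn differently on the two sides: C5-N3 is triple on the left, C6-O1 is double on the left, C2-C6 is single on the left, and each is a ring bond on the right.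

How close have O1 and C5 come at the saddle point? The optimised structure has C5-O1 measuring 2.49 Å at the transition state. In the finished ring the same pair shows C5-O1 measuring 1.36 Å at the product end of the path.

How far has the new bond come in terms of bonding? Charges are IAO charges and bond orders are Wiberg bond orders in the IAO basis, at B3LYP-D3(BJ)/def2-SVP. The transition state carries C5-O1 with a bond order of 0.17 at the transition state, and C5-O1 has covered 10% of the way to its product bond order. The saddle point is early.

What do the three neighbouring bonds look like at that point? The calculation has C5-N3 with a bond order of 2.24 at the transition state, C6-O1 with a bond order of 1.59 and C2-C6 with a bond order of 1.28.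

What happens to the charges on the two atoms that meet? The carbon shows a charge of 0.19 e on C5 at the reactant end of the path and a charge of 0.24 e on C5 at the transition state. The oxygen shows a charge of -0.47 e on O1 at the reactant end of the path and a charge of -0.48 e on O1 at the transition state.

How high is the climb to this saddle point? Here unless something else is named, barriers are counted from the reactant at its lowest located minimum and given in electronic energy, in the gas phase, at ωB97M-V/def2-TZVP//B3LYP-D3(BJ)/def2-SVP. The calculation arrives at a 0.7 kcal/mol barrier above the reactant at its lowest located minimum, in electronic energy at ωB97M-V/def2-TZVP//B3LYP-D3(BJ)/def2-SVP in the gas phase.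

What does a surrounding continuum do to that climb? With the lighter basis of the geometry, the barrier, counted from the reactant at its lowest located minimum, rises by 2.0 kcal/mol on the way from the gas phase into the SMD (solvation model based on density) continuum model of acetonitrile, at B3LYP-D3(BJ)/def2-SVP, in electronic energy.

Where does the step end, once the ring is closed? The path finishes with a reaction energy that comes to -47.7 kcal/mol between the reactant and the product, each at its lowest located minimum, in electronic energy at ωB97M-V/def2-TZVP//B3LYP-D3(BJ)/def2-SVP in the gas phase.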